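In `O=[C:8]=[C:1](Br)Br.[CH:2]#[CH:4]>>O=[C:8]1[C:1](Br)(Br)[CH:4]=[CH:2]1` the bonds that have to be made are C1-C4 and C8-C2, and no bond breaks as drawn. The step drawn here, read from left to right, is a [2+2] cycloaddition of a ketene with an alkyne to a cyclobutenone.

The ketene `O=[C:8]=[C:1](Br)Br` is a chain of oxygen, C8 and C1. The oxygen atom is doubly bonded to C8, C8 is doubly bonded to C1, and C1 carries two bromine atoms. C8 has no partner beyond the oxygen atom and C1, and neither carbon of the ketene bears hydrogen. The alkyne `[CH:2]#[CH:4]` consists of two carbon atoms, C2 and C4, joined by a triple bond, each with one hydrogen atom and nothing else. As drawn, C2 and C4 differ by label alone. No atom in either molecule carries a formal charge.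

Four atoms take part in the change: the neighbours C1 and C8 from the ketene, and the neighbours C2 and C4 from the alkyne. Each reactant thus offers two adjacent carbon atoms to the other. C1 of the ketene bonds to C4 of the alkyne, and C8 of the ketene bonds to C2 of the alkyne. Two bonds that exist in the reactants change as well. C1-C8 drops to a single bond. C2-C4 is a triple bond in the alkyne and a double bond in the product. The oxygen atom carries no label and takes no new partner. Nothing leaves: every atom of the two reactants is found in the one product.

New in the product `O=[C:8]1[CH:2]=[CH:4][C:1]1(Br)Br` is a four-membered ring, which runs from C1 to C8 to C2 to C4 and back to C1. C1 now bears two bromine atoms and two ring carbons, all through single bonds. C8 bears the doubly bonded oxygen atom and two ring carbons. C2 and C4 each keep one hydrogen atom and share the double bond of the ring.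

Both barriers count from the separated molecules, at B3LYP-D3(BJ)/def2-SVP, with geometries and harmonic frequencies of that level, as ideal gases at 298.15 K and 1 atm each; in this class two molecules meet at the saddle point. Added here are the changes in zero-point energy and thermal enthalpy and the entropy term, which is minus the temperature times the change in entropy. This reaction's barrier: 18.9 kcal/mol in electronic energy, 28.6 kcal/mol in free energy; the correction is +9.7 kcal/mol. Two molecules become one unit at the saddle point, so free motion turns into vibration: the entropy term alone comes to +10.4 kcal/mol. In the 70 reactions counted for this class the median correction is +11.9 kcal/mol, four in five from +10.2 kcal/mol to +13.6 kcal/mol; here it lies under that range. For a further reaction of the class: its electronic barrier plus 11.9 kcal/mol, margin 1.7 kcal/mol: enough in at least four of five counted reactions. Here: 30.8 kcal/mol by the sum, 28.6 kcal/mol by the calculation: 2.2 kcal/mol apart, outside the margin.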